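What can be read off the drawing before any number is asked for? The reactant `O=[C:1](O)[O:8][C:3](=O)[OH:5]` has two carbonyl carbons, C1 and C3, joined through the bridging oxygen O8. Each carbon also carries a carbonyl oxygen and a hydroxyl group, and the hydroxyl oxygen on C3 is O5. The products are `O=[C:3]=[O:8]` and `O=[C:1](O)[OH:5]`. To get there, C1-O5 forms, C1-O8 breaks and C3-O5 breaks, while O8 stays on C3 and C3-O8 rises to a double bond. The reacting atoms C1, O8, C3 and O5 close a ring of four atoms at the transition state.

What would one expect from this alone? The forecaster reasoned that O5 is a weak nucleophile but that C1 is strongly electrophilic between its oxygens. It reasoned that the hydroxyl oxygen would therefore attack C1, and that O8 would be pushed out only once the new bond had developed. The forecaster thus expected C1-O5 to change before C1-O8. It pictured an addition-like phase that would be followed by an elimination-like phase, so the path was expected to run in two stages through one saddle point. The forecaster judged that a four-membered ring with a weak nucleophile should cost a good deal of energy. It expected the saddle point to be central, with the new bond developed and the old ones lengthened.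

Each of these claims needs something known. For energies a convention is needed: what follows is electronic energy at B3LYP-D3(BJ)/def2-SVP in the gas phase wherever nothing else is named, with each barrier counted from the minimum at the reactant end of the path. For the state of a bond a definition is needed: by bond order is meant the Wiberg bond order in the IAO basis.

Where do the four ring atoms stand at the start of the stretch, and what has been paid by then? In the calculation, 1% into the stretch of the path in which the bonds change, the electronic energy at B3LYP-D3(BJ)/def2-SVP in the gas phase stands at 5.9 kcal/mol above the minimum at the reactant end of the path; C1-O5 is 2.33 Å long (bond order 0.02), C1-O8 is 1.42 Å long (0.86), C3-O5 is 1.35 Å long (1.06).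

The next thing to know is where the top lies. On the computed path, the transition state lies at 58% of the stretch of the path in which the bonds change. What does the far side look like, with O5 now to be sought near C1 and O8 away from it? There, 76% into the stretch of the path in which the bonds change, the electronic energy at B3LYP-D3(BJ)/def2-SVP in the gas phase stands at 30.0 kcal/mol above the minimum at the reactant end of the path; C1-O5 is 1.58 Å long (bond order 0.71), C1-O8 is 2.08 Å long (0.11), C3-O5 is 1.80 Å long (0.32).

How do the single bonds place themselves between these two points? For the new bond, C1-O5 reaches half of its change at 62% of the stretch of the path in which the bonds change. For the bridge, C1-O8 reaches half of its change at 46% of that stretch. For the hydroxyl bond on C3, C3-O5 reaches half of its change at 62% of that stretch. At the top itself, at the transition state, C1-O5 is less advanced than C1-O8.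

On the sequence: the blind forecast that C1-O5 would change before C1-O8 along the path has the numbers leaning against it: they put C1-O8 ahead, though not by enough on every measure for a firm call. The forecast that the path would run in two stages does not hold: the path has a single stage. As to the place of the saddle point, the forecast that the transition state would be central holds: judged by how far the bond changes have come, the transition state is central.

How high is the top? The path itself has a barrier in electronic energy above the minimum at the reactant end of the path at B3LYP-D3(BJ)/def2-SVP in the gas phase that comes to 41.2 kcal/mol. A second energy on the same geometries yields a barrier in electronic energy above the minimum at the reactant end of the path at ωB97M-V/def2-TZVP//B3LYP-D3(BJ)/def2-SVP in the gas phase that comes to 42.5 kcal/mol. For the height, then, the blind forecast of 36.0 kcal/mol for the barrier in electronic energy above the minimum at the reactant end of the path at B3LYP-D3(BJ)/def2-SVP in the gas phase was 5.2 kcal/mol too low.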